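`C=C/[C:8](C(C)=O)=[CH:3]\[CH:5]=[CH:2]/[CH3:9]`

The forecaster's first thought on seeing the structures would be to trace the route of H9, and the reaction as drawn gives that route: `C=C/[C:8](C(C)=O)=[CH:3]\[CH:5]=[CH:2]/[CH3:9]>>C=C[C@@H:8](C(C)=O)/[CH:3]=[CH:5]\[CH:2]=[CH2:9]`. As drawn, from left to right, this step is a [1,5]-sigmatropic hydrogen shift. In the reactant C9 is a terminal methyl carbon on C2, and the chain runs C9, C2, C5, C3, C8, with double bonds at C2-C5 and C3-C8. C8 also carries a vinyl group and an acetyl group. In the product C8 bears the former H9, the vinyl group, the acetyl group and C3, and the new diene runs C3, C5, C2, C9, with a methylene end at C9. H9-C9 breaks and H9-C8 forms. C9-C2 rises to a double bond, C5-C3 rises to a double bond, C2-C5 drops to a single bond and C3-C8 drops to a single bond.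

The forecaster pictured a concerted cyclic process. The chain would have to fold into a helical arrangement so that the methyl hydrogen could reach C8. The forecaster judged the acetyl group, the two chain double bonds and the vinyl group to be one conjugated ribbon in the reactant. It reasoned that this ribbon would be cut into isolated pieces once C8 became a saturated centre. The product should therefore sit well above the reactant, and the step should be endothermic. From this the forecaster inferred that the transition state would be displaced toward the product and would be late. The new H9-C8 bond should already be rather short, and the old H9-C9 bond should be stretched further than in a symmetric hydrogen transfer. The forecaster mistakenly expected the acetyl group to make C8 somewhat electron-poor and a good terminus for a hydrogen with partial hydride character, whereas the electrophilic end of an enone's alkene is the β carbon, here C3. That supposed effect should trim the barrier a little, but the forecaster reasoned that the loss of conjugation and the cost of folding the chain would outweigh it. The forecaster concluded with one figure for the barrier and one length for each of the two bonds to H9, along with a late transition state.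

The calculation locates a saddle point with a single imaginary frequency of 1489i cm-1. H9-C8 makes up 52% of the stretching of the two forming and breaking bonds in the imaginary mode, and H9-C9 makes up 48% of the stretching of the two forming and breaking bonds in the imaginary mode. The transition state is s-trans: the oxygen of the non-reacting carbonyl group on C8 lies on the side of its bond to C8 away from the double bond C3-C8. How high is this saddle point? For the answer, unless something else is named, barriers are counted from the reactant at its lowest located minimum and given in electronic energy, in the gas phase, at ωB97M-V/def2-TZVP//B3LYP-D3(BJ)/def2-SVP. On the effect of the surrounding medium, going from the gas phase to the SMD (solvation model based on density) continuum model of acetonitrile at B3LYP-D3(BJ)/def2-SVP, in electronic energy, moves the barrier, counted from the reactant at its lowest located minimum, by 0.6 kcal/mol: the two values count as about the same. For toluene, going from the gas phase to the SMD (solvation model based on density) continuum model of toluene at B3LYP-D3(BJ)/def2-SVP, in electronic energy, moves the barrier, counted from the reactant at its lowest located minimum, by 0.6 kcal/mol: the two values count as about the same. Across the methods, level after level on the same structures (the saddle point and the minima on both sides, from B3LYP-D3(BJ)/def2-SVP), the barrier in electronic energy above the reactant at its lowest located minimum in the gas phase reads 38.0 kcal/mol at B3LYP-D3(BJ)/def2-SVP, 42.9 kcal/mol at B3LYP/6-31G(d), 39.2 kcal/mol at M06-2X/6-311+G(d,p), 40.2 kcal/mol at M06-2X/6-31G(d) and 39.7 kcal/mol at ωB97M-V/def2-TZVP. The blind forecast of 37.0 kcal/mol for the barrier in electronic energy above the reactant at its lowest located minimum at ωB97M-V/def2-TZVP//B3LYP-D3(BJ)/def2-SVP in the gas phase turned out 2.7 kcal/mol too low. The two ends of the step are separated by a 4.3 kcal/mol reaction energy at ωB97M-V/def2-TZVP//B3LYP-D3(BJ)/def2-SVP in the gas phase, in electronic energy, between the reactant and the product, each at its lowest located minimum.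

How long are the two bonds to H9 at the saddle point? The optimised structures give H9-C8 measuring 1.11 Å at the product end of the path and H9-C8 measuring 1.46 Å at the transition state. The forecast of 1.40 Å for H9-C8 turned out 0.06 Å too short, which counts as a hit. On the C9 side the path opens with H9-C9 measuring 1.10 Å at the reactant end of the path and passes through H9-C9 measuring 1.44 Å at the transition state. For this second distance, the forecast of 1.47 Å for H9-C9 turned out 0.03 Å too long, which counts as a hit. Side by side, H9-C8 at the transition state, 1.46 Å, and H9-C9, 1.44 Å, are about the same.

How far have the bonds come there? The bond orders are of Wiberg's kind, in the IAO basis and the charges are IAO charges, at B3LYP-D3(BJ)/def2-SVP. The two bonds to H9 stand at H9-C8 with a bond order of 0.43 at the transition state and H9-C9 with a bond order of 0.45. Along the chain the calculation has C9-C2 with a bond order of 1.46 and C5-C3 with a bond order of 1.58. The other two chain bonds appear as C2-C5 with a bond order of 1.34 and C3-C8 with a bond order of 1.22. Along the path the bonds change in one stage. Along the path H9-C9 and H9-C8 change together. H9-C8 has covered 48% of the way to its product bond order at the transition state, and H9-C9 has covered 54% of the way to its product bond order. On average the two forming and breaking bonds stand at 51% of their change in bond order. As to the position of the saddle point on the path, the blind forecast that the transition state would be late does not hold: the saddle point is central.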